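The question is which bonds change in the step `C[C:4]#[N+:2][CH2-:9].CO/[CH:7]=[CH:8]/C=O>>CO[C@@H:7]1[C:4](C)=[N:2][CH2:9][C@H:8]1C=O` and how high its barrier is.

The groups on the reacting atoms can be read straight from the drawings. In `C[C:4]#[N+:2][CH2-:9]` a methyl group sits on C4, C4 is triple-bonded to N2, N2 carries the formal positive charge, and N2 is singly bonded to C9, a methylene end with the formal negative charge. This partner therefore offers a chain of three atoms, C4, N2 and C9, with a carbon at either end. In `CO/[CH:7]=[CH:8]/C=O` the methoxy group sits on C7, the formyl group sits on C8, and C7 and C8 are joined by a double bond. Each of these two carbons also carries one hydrogen. The methoxy oxygen is thus bonded directly to one reacting carbon, and the formyl carbon is the neighbour of the other.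

Two chain ends meet two alkene carbons, so two pairings can be drawn. The product `CO[C@@H:7]1[C:4](C)=[N:2][CH2:9][C@H:8]1C=O` shows which one this step makes. C4-C7 forms, which joins the methyl-bearing carbon to the methoxy-bearing carbon. C9-C8 forms, which joins the methylene end to the formyl-bearing carbon. C7-C8 drops to a single bond. Between C4 and N2 the product has a double bond where the reactant has a triple bond, and the formal charges of `[CH2-:9][N+:2]#[C:4]C` are gone as drawn. The product as drawn holds a five-membered ring of one nitrogen and four carbons. Going round it from C7, the atoms are C4, N2, C9 and C8. The methyl group stays on C4, the methoxy group on C7 and the formyl group on C8, and C7 and C8 are stereocentres as drawn. Both new bonds belong to the same step, whose transition state has the formyl C=O s-cis to the reacting C7-C8 double bond.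

Each number in a solvent rests on single points at the gas-phase geometries, in electronic energy at B3LYP-D3(BJ)/def2-SVP, and is set against the gas phase; the barrier is counted from the complex of the two partners; up to 0.5 kcal/mol counts as about the same. The calculation gives this step a barrier of 6.2 kcal/mol in the gas phase. In the conductor-like model acetonitrile lowers the barrier by 2.2 kcal/mol and toluene lowers it by 1.2 kcal/mol. In SMD acetonitrile lowers the barrier by 1.5 kcal/mol and toluene lowers it by 0.6 kcal/mol. Between the conductor-like model and SMD the barrier differs most for acetonitrile: by 0.7 kcal/mol, SMD's being the higher. By charge is meant the IAO charge. The labelled atoms as drawn are C4 with its methyl group, N2, the methylene carbon C9, the methoxy-bearing C7 and the formyl-bearing C8: C4-C7 forms, C9-C8 forms and C7-C8 drops to a single bond. Signs aside, the labelled atoms bear about as much charge at the transition state as at the reactant end of the path. Of every 100 steps computed alike whose labelled atoms bear about as much charge, signs aside, at the transition state, acetonitrile in the conductor-like model lowers the barrier in 51, leaves it about the same in 33 and raises it in 16: this step is one of the 51 with the lower barrier; in SMD acetonitrile lowers this step's barrier.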